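Shared ground: both paths start from the same pair, the azide `Clc1ccccc1[N:1]=[N+:3]=[N-:8]` and the alkyne `FC(F)(F)OC[C:9]#[CH:2]`, and both end in a five-membered ring of three nitrogens and two carbons. Reading the labels: N1 carries the benzene ring with its chlorine, N3 is the central nitrogen and N8 the terminal one. C2 holds only a hydrogen. C9 holds the methylene arm that runs through oxygen to the trifluoromethyl group. Either way, the chain N1, N3, N8 stays connected and closes onto the two alkyne carbons, with two new bonds in each path.

The fork is the pairing of the ends. On the substituted carbon at terminal nitrogen path, drawn as `Clc1ccccc1[N:1]=[N+:3]=[N-:8].FC(F)(F)OC[C:9]#[CH:2]>>FC(F)(F)OC[c:9]1[n:8][n:3][n:1](-c2ccccc2Cl)[cH:2]1`, N1-C2 forms and N8-C9 forms, giving `FC(F)(F)OC[c:9]1[cH:2][n:1](-c2ccccc2Cl)[n:3][n:8]1`. In that ring, C2 stands between the atom bearing the arm and the atom bearing the benzene ring. On the substituted carbon at substituted nitrogen path, N1-C9 forms and N8-C2 forms, giving `FC(F)(F)OCc1cnnn1-c1ccccc1Cl`. Here the arm-bearing carbon and the nitrogen bearing the benzene ring are directly bonded.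

Open questions for these notes: how far has each new bond come at each transition state, how high is each barrier, and do the two transition states differ in their charges?

Convention for what comes next: the charges are IAO charges and the bond orders are of Wiberg's kind, in the IAO basis, at B3LYP-D3(BJ)/def2-SVP. Start with the pairing that puts C9 on the terminal nitrogen. Here N1-C2 stands at 22% of its change in bond order at the transition state of the substituted carbon at terminal nitrogen path, and N8-C9 stands at 22% of its change in bond order. Now the crossed pairing, with C9 on N1. There N1-C9 stands at 21% of its change in bond order at the transition state of the substituted carbon at substituted nitrogen path, and N8-C2 stands at 25% of its change in bond order.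

On to the energies. For everything below, the setting, unless another is named: electronic energy, ωB97M-V/def2-TZVP//B3LYP-D3(BJ)/def2-SVP, the gas phase, with a barrier measured from the separated molecules. Set side by side, the barrier in electronic energy above the separated molecules at ωB97M-V/def2-TZVP//B3LYP-D3(BJ)/def2-SVP in the gas phase on the substituted carbon at terminal nitrogen path, 15.8 kcal/mol, and that on the substituted carbon at substituted nitrogen path, 15.2 kcal/mol, are about the same. Written as a gap, the barrier in electronic energy above the separated molecules at ωB97M-V/def2-TZVP//B3LYP-D3(BJ)/def2-SVP in the gas phase of the substituted carbon at substituted nitrogen path and that of the substituted carbon at terminal nitrogen path lie 0.6 kcal/mol apart, which counts as about the same. For the verdict, the substituted carbon at substituted nitrogen path and the substituted carbon at terminal nitrogen path lie too close to name a winner.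

What about the transition states themselves? Where do they stand along the paths? Computed, the transition state is early in both paths. Are the two new bonds balanced on the pairing drawn at the start? In the optimised structure, N1-C2 and N8-C9 are about equally far along at the transition state of the substituted carbon at terminal nitrogen path.

Charges next, beginning with the terminal nitrogen, the atom that changes partner between the two paths. Here the charge on N8 at the transition state of the substituted carbon at terminal nitrogen path, -0.15 e, and that at the transition state of the substituted carbon at substituted nitrogen path, -0.14 e, are about the same. The remaining reacting atoms of the substituted carbon at terminal nitrogen path carry -0.17 e on N1 at the transition state of the substituted carbon at terminal nitrogen path, -0.17 e on C2 and -0.06 e on C9. Their counterparts on the substituted carbon at substituted nitrogen path carry -0.19 e on N1 at the transition state of the substituted carbon at substituted nitrogen path, -0.04 e on C9 and -0.19 e on C2.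

And the two ring products? For these, the reaction energy in electronic energy between the separate, relaxed molecules of the two sides at ωB97M-V/def2-TZVP//B3LYP-D3(BJ)/def2-SVP in the gas phase on the substituted carbon at terminal nitrogen path, -76.2 kcal/mol, and that on the substituted carbon at substituted nitrogen path, -76.6 kcal/mol, are about the same.

Last thing to keep next to the gap: the barrier in electronic energy above the separated molecules at B3LYP-D3(BJ)/def2-SVP in the gas phase on the substituted carbon at terminal nitrogen path, 10.9 kcal/mol, is higher than that on the substituted carbon at substituted nitrogen path, 9.8 kcal/mol.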